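`CC(C)O[C:2](/[CH:5]=[CH:9]\[CH:8]=[CH2:1])=[C:3]=O`

Which bonds have to be made and broken among C1, C2, C3, C5, C8 and C9 in this reaction: `CC(C)O[C:2](/[CH:5]=[CH:9]\[CH:8]=[CH2:1])=[C:3]=O>>CC(C)O[C:2]1=[CH:5][CH:9]=[CH:8][CH2:1][C:3]1=O`? The step drawn here, read from left to right, is a six-electron ring closure of a dienylketene to a cyclohexa-2,4-dienone.

What is the molecule on the left? It is an open chain of six carbons. C3 is the ketene carbon, doubly bonded to its oxygen and to C2. C2 carries an isopropoxy group and is joined to C5. C5 and C9 share a double bond drawn cis, with C2 and C8 on the same side of it. C9 is singly bonded to C8, and C8 is doubly bonded to C1, a methylene end.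

What is the molecule on the right? It is a six-membered ring of C1, C3, C2, C5, C9 and C8. C3 is a ring ketone carbon, C2 carries the isopropoxy group, and C1 is a ring methylene.

Which bond is new? C3-C1 forms, joining the ketene carbon to the methylene carbon.

Which bonds are gone? No atom leaves its partner. C3-C2 drops to a single bond, C5-C9 drops to a single bond, and C8-C1 drops to a single bond.

Which bonds gain in their place? C2-C5 rises to a double bond, and C9-C8 rises to a double bond.

The comparison is of electronic energies in the gas phase; the geometries come from B3LYP-D3(BJ)/def2-SVP and stay the same at both levels; a reaction energy is the difference between the reactant and the product, each at its lowest located minimum. At B3LYP-D3(BJ)/def2-SVP this step's reaction energy is -35.9 kcal/mol; at B3LYP-D3(BJ)/def2-TZVP it is -32.8 kcal/mol, a shift of +3.1 kcal/mol. Within the class, over 127 counted steps, the shift has a median of +3.3 kcal/mol, eight of ten from +2.5 kcal/mol to +4.2 kcal/mol; this step, one of those counted, lies inside that span. Given a further step of the class, add 3.3 kcal/mol to the value at B3LYP-D3(BJ)/def2-SVP, and the result estimates that step's reaction energy at B3LYP-D3(BJ)/def2-TZVP, give or take 0.9 kcal/mol, as far as that span reaches from the median; the margin is on the shift between the two levels alone, not on how accurate either level is. Worked on this step, -35.9 kcal/mol plus 3.3 kcal/mol makes -32.6 kcal/mol; the value computed at B3LYP-D3(BJ)/def2-TZVP is -32.8 kcal/mol; the two values lie 0.2 kcal/mol apart, inside the margin.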